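Look at the reactant, `C[C@@H:1]1[C:4](=O)C[C@@:5]1(C)[OH:9]`, and read off what sits where. You have a ring of four carbons. C1 carries a methyl group and a hydrogen, and it is bonded to both C4 and C5. C4 is the carbonyl carbon of the ring. C5 carries a methyl group and the hydroxyl group whose oxygen is O9. The fourth ring member is a methylene group between C4 and C5.

Now put the product beside it: `C/[CH:1]=[C:5](/C)C[C:4](=O)[OH:9]`. What has become of the ring? It is gone. The chain holds a carbon-carbon double bond and a carboxylic acid group. So you can list the changes. C4-C1 breaks. C5-O9 breaks. C4-O9 forms, which makes the carbonyl carbon into the acid carbon. C5-C1 rises to a double bond. The hydrogen stays on O9 on both sides, so the whole hydroxyl group changes its partner from C5 to C4.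

Which atoms take part? C1, C4, O9 and C5, and at the saddle point these reacting atoms form a ring of four atoms. The methylene group keeps both of its neighbours throughout.

That leaves you with questions that the drawing alone cannot answer. How stretched are the two breaking bonds at the saddle point? How close has O9 come to C4? And is the ring bond as far changed as the bond to oxygen?

Take the distances to begin with. The calculation places C4-C1 at 1.75 Å and C5-O9 at 2.07 Å and C4-O9 at 1.66 Å at the transition state.

To judge how far each bond has changed you need a yardstick, and here the charges are IAO charges and the bond orders are of Wiberg's kind, in the IAO basis, at B3LYP-D3(BJ)/def2-SVP on the data set's geometries. For the two breaking bonds the calculation finds that the bond order of C4-C1 at the transition state, 0.64, is larger than that of C5-O9, 0.33. In shares of the change, C4-C1 stands at 32% of its change in bond order at the transition state, and C5-O9 stands at 66% of its change in bond order. For the new bond, C4-O9 stands at 54% of its change in bond order. On the two breaking bonds, then: at the transition state, C4-C1 is less advanced than C5-O9. What about the bond that becomes the alkene? The calculation gives a bond order of 1.17 for C5-C1 at the transition state.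

Where does the charge sit while the hydroxyl group is held between two carbons? The calculation puts -0.58 e on O9, with 0.28 e on C5 and 0.44 e on C4.

Does the saddle point look like one side or the other? Here on average the three forming and breaking bonds stand at 51% of their change in bond order, and the saddle point is central.

Now you may ask about energies, and for these the level is B3LYP-D3/TZVP in the gas phase and the energies are given in electronic energy, unless something else is named; a barrier is counted from the reactant as the data set optimised it on its own. The saddle point and the energies, at B3LYP-D3/TZVP, come from the RGD1 data set, which assigned the saddle point to this reaction with a trained classifier and reports no path followed from it at a DFT level; ours, on the data set's geometries, are the bond orders and charges, at B3LYP-D3(BJ)/def2-SVP. The data set lists this step in the opposite direction: the side told here as the reactant is the one that it lists as the product, and the barrier told here is counted from the data set's own energies of the saddle point and of that side.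

How high is the climb? The calculation gives a barrier in electronic energy at B3LYP-D3/TZVP in the gas phase (above the reactant as the data set optimised it on its own) that comes to 71.4 kcal/mol. How do the two sides compare? The calculation gives a reaction energy of -21.4 kcal/mol in electronic energy at B3LYP-D3/TZVP in the gas phase (between the molecules of the two sides, each as the data set optimised it on its own). And the way back, from the open-chain acid to the four-membered ring? For that the calculation gives a reverse barrier in electronic energy at B3LYP-D3/TZVP in the gas phase (above the product as the data set optimised it on its own) that comes to 92.7 kcal/mol.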